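In `COC[S@@:1]([CH2:7][CH:8]=[CH2:2])=[O:9]>>COC[S:1][O:9][CH2:2][CH:8]=[CH2:7]`, the bond C2-O9 has to form and the bond C7-S1 has to break. The three carbons C7, C8 and C2 make up a chain that is bonded to S1 through C7 in the reactant and to O9 through C2 in the product, so the chain changes its point of attachment from one end to the other. Beyond these, C8-C7 rises to a double bond, C2-C8 drops to a single bond, and S1-O9 drops to a single bond. The methoxymethyl group stays on S1 throughout, and O9 stays on S1 as well, now as the bridge between S1 and C2. As drawn, from left to right, this step is a [2,3]-sigmatropic rearrangement of an allylic sulfoxide or selenoxide (the Mislow-Evans type). At the saddle point the reacting atoms S1, C7, C8, C2 and O9 form a ring of five atoms.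

That saddle point and the minima on both sides were optimised at B3LYP-D3(BJ)/def2-SVP; every other level below is a single point on those structures. How high is the barrier at the level of the optimisation? What number does each single point give for the same saddle point? How far apart do the levels stand for the barrier, and what sign does the reaction energy carry at each of them? What follows is electronic energy at B3LYP-D3(BJ)/def2-SVP in the gas phase, with each barrier counted from the reactant at its lowest located minimum, wherever nothing else is named.

The optimised structures themselves give a 15.3 kcal/mol barrier in electronic energy above the reactant at its lowest located minimum at B3LYP-D3(BJ)/def2-SVP in the gas phase. Keeping the basis set of the optimisation and changing to a second functional, the calculation arrives at a 21.2 kcal/mol barrier in electronic energy above the reactant at its lowest located minimum at ωB97X-D/def2-SVP//B3LYP-D3(BJ)/def2-SVP in the gas phase. A second basis set on that same functional brings a 23.6 kcal/mol barrier in electronic energy above the reactant at its lowest located minimum at ωB97X-D/6-311+G(d,p)//B3LYP-D3(BJ)/def2-SVP in the gas phase. Two single points remain, on a third basis set and with two further functionals. The first of them carries a 25.2 kcal/mol barrier in electronic energy above the reactant at its lowest located minimum at PBE0-D3(BJ)/def2-TZVP//B3LYP-D3(BJ)/def2-SVP in the gas phase. The other of the two yields a 27.9 kcal/mol barrier in electronic energy above the reactant at its lowest located minimum at ωB97M-V/def2-TZVP//B3LYP-D3(BJ)/def2-SVP in the gas phase.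

Now the reaction energies, taken in the same order of levels. The optimised minima themselves give a -11.4 kcal/mol reaction energy in electronic energy between the reactant and the product, each at its lowest located minimum at B3LYP-D3(BJ)/def2-SVP in the gas phase. The second functional on the basis set of the optimisation brings a -12.5 kcal/mol reaction energy in electronic energy between the reactant and the product, each at its lowest located minimum at ωB97X-D/def2-SVP//B3LYP-D3(BJ)/def2-SVP in the gas phase. With the second basis set, the computed value is a -7.5 kcal/mol reaction energy in electronic energy between the reactant and the product, each at its lowest located minimum at ωB97X-D/6-311+G(d,p)//B3LYP-D3(BJ)/def2-SVP in the gas phase. On the third basis set, one single point carries a 1.9 kcal/mol reaction energy in electronic energy between the reactant and the product, each at its lowest located minimum at PBE0-D3(BJ)/def2-TZVP//B3LYP-D3(BJ)/def2-SVP in the gas phase. The other of the two yields a -1.0 kcal/mol reaction energy in electronic energy between the reactant and the product, each at its lowest located minimum at ωB97M-V/def2-TZVP//B3LYP-D3(BJ)/def2-SVP in the gas phase.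

The step from the level of the optimisation to each single point remains to be stated for the barrier, again in the same order. For the second functional on the basis set of the optimisation, going from B3LYP-D3(BJ)/def2-SVP to ωB97X-D/def2-SVP//B3LYP-D3(BJ)/def2-SVP, in electronic energy in the gas phase, raises the barrier, counted from the reactant at its lowest located minimum, by 5.9 kcal/mol. For the second basis set on that functional, going from B3LYP-D3(BJ)/def2-SVP to ωB97X-D/6-311+G(d,p)//B3LYP-D3(BJ)/def2-SVP, in electronic energy in the gas phase, raises the barrier, counted from the reactant at its lowest located minimum, by 8.3 kcal/mol. For the first of the two single points on the third basis set, going from B3LYP-D3(BJ)/def2-SVP to PBE0-D3(BJ)/def2-TZVP//B3LYP-D3(BJ)/def2-SVP, in electronic energy in the gas phase, raises the barrier, counted from the reactant at its lowest located minimum, by 9.9 kcal/mol. Finally, for the other of the two, going from B3LYP-D3(BJ)/def2-SVP to ωB97M-V/def2-TZVP//B3LYP-D3(BJ)/def2-SVP, in electronic energy in the gas phase, raises the barrier, counted from the reactant at its lowest located minimum, by 12.6 kcal/mol. By experiment, the equilibrium between an allylic sulfoxide and its sulfenate usually lies on the side of the sulfoxide.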